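In the drawing `CC(=O)[N-:7][N+:3](C)=[CH2:4].c1cncc([C:1]#[CH:8])c1>>CC(=O)[N:7]1[N:3](C)[CH2:4][C:1](c2cccnc2)=[CH:8]1`, the left-hand molecule carries an acetyl group on N7, which bears the formal negative charge, and a methyl group on N3, which bears the formal positive charge. As drawn, from left to right, this step is a 1,3-dipolar cycloaddition of an azomethine imine to an alkyne.

In the azomethine imine, N3 is bonded to N7 and, by a double bond, to the methylene end C4, which carries two hydrogens. The three atoms N7, N3 and C4 form a chain, with the acetyl group at one end and the unsubstituted carbon at the other. The alkyne is terminal: C8 bears one hydrogen, and C1 bears a pyridine ring, attached at a ring carbon meta to the ring nitrogen. C1 and C8 are joined by a triple bond. Two bonds form. C4-C1 joins the methylene end to the pyridyl-bearing alkyne carbon, and N7-C8 joins the acetyl-bearing nitrogen to the terminal alkyne carbon. C4-N3 drops to a single bond, and C1-C8 drops to a double bond. The product holds a new five-membered ring, closed by N7, N3, C4, C1 and C8, and it carries no formal charges. In this ring C4 is a methylene group between N3 and C1, while C1 and C8 are the two alkene carbons, and C8 is bonded to N7.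

In this class two molecules meet at the saddle point; its barriers here are measured from the separated molecules, at B3LYP-D3(BJ)/def2-SVP, gas phase, on that level's own geometries and harmonic frequencies. A barrier with zero-point energy is the electronic barrier plus the change in the energy that vibrations retain at absolute zero. For this step the calculation gives 7.7 kcal/mol in electronic energy and 8.5 kcal/mol with zero-point energy: its correction is +0.8 kcal/mol. The class is counted over 392 steps: their median correction is +1.0 kcal/mol, and four in five of them fall between +0.7 kcal/mol and +1.4 kcal/mol; the step told here lies inside that range. An estimate for a further step of the class: its electronic barrier and 1.0 kcal/mol on top, give or take 0.4 kcal/mol; at least four counted steps in five bear that out. Tried on this step: 7.7 kcal/mol and 1.0 kcal/mol add up to 8.7 kcal/mol; the calculation gives 8.5 kcal/mol: 0.2 kcal/mol off, inside the margin.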